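Student: If I quote a barrier for this rearrangement, how does the number depend on the level at which it was evaluated?

Tutor: Begin with the bonds. In `c1cc([C@H:7]([CH:9]=[CH2:4])[O:5][C:6]#[N:1])ccn1` the bond N1-C4 forms and the bond O5-C7 breaks. The cyanate group hangs on C7 through O5, and its nitrogen end N1 has to reach the terminal methylene carbon C4 of the vinyl group. Between these two events lie the allyl carbons and the cyanate carbon. C7-C9 rises to a double bond, while C9-C4 drops to a single bond. On the other side, C6-O5 rises to a double bond, and the triple bond N1-C6 is drawn as a double bond in the product. What comes out is the isocyanate `c1cc(/[CH:7]=[CH:9]/[CH2:4][N:1]=[C:6]=[O:5])ccn1`. At the saddle point the reacting atoms N1, C6, O5, C7, C9 and C4 form a ring of six atoms.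

The saddle point and the minima on both sides were optimised at B3LYP-D3(BJ)/def2-SVP in the gas phase; every other level is a single point on those structures. Before any energy, the convention: barriers are counted from the reactant at its lowest located minimum; unless something else is named they are given in electronic energy, in the gas phase, at B3LYP-D3(BJ)/def2-SVP.

What does leaving the geometry's own level do to the barrier? Take the same functional with the other basis set as the start: in electronic energy in the gas phase, the change from B3LYP-D3(BJ)/def2-SVP to B3LYP-D3(BJ)/6-31G(d)//B3LYP-D3(BJ)/def2-SVP lowers the barrier, counted from the reactant at its lowest located minimum, by 1.3 kcal/mol. Next, keeping the basis set of the geometries, in electronic energy in the gas phase, the change from B3LYP-D3(BJ)/def2-SVP to PBE0-D3(BJ)/def2-SVP//B3LYP-D3(BJ)/def2-SVP raises the barrier, counted from the reactant at its lowest located minimum, by 3.7 kcal/mol. With that basis set still in place, in electronic energy in the gas phase, the change from B3LYP-D3(BJ)/def2-SVP to ωB97X-D/def2-SVP//B3LYP-D3(BJ)/def2-SVP raises the barrier, counted from the reactant at its lowest located minimum, by 7.2 kcal/mol. Two levels remain. For one of them, in electronic energy in the gas phase, the change from B3LYP-D3(BJ)/def2-SVP to ωB97M-V/def2-TZVP//B3LYP-D3(BJ)/def2-SVP raises the barrier, counted from the reactant at its lowest located minimum, by 5.5 kcal/mol. For the other, in electronic energy in the gas phase, the change from B3LYP-D3(BJ)/def2-SVP to M06-2X/6-311+G(d,p)//B3LYP-D3(BJ)/def2-SVP raises the barrier, counted from the reactant at its lowest located minimum, by 7.4 kcal/mol.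

How high, then, is the barrier itself at each level? The answer is a set of numbers, each tied to its level: keeping the structures of the saddle point and of the minima on both sides as B3LYP-D3(BJ)/def2-SVP gave them, the barrier in electronic energy above the reactant at its lowest located minimum in the gas phase is 10.7 kcal/mol at B3LYP-D3(BJ)/def2-SVP, 9.3 kcal/mol at B3LYP-D3(BJ)/6-31G(d), 18.0 kcal/mol at M06-2X/6-311+G(d,p), 14.3 kcal/mol at PBE0-D3(BJ)/def2-SVP, 16.1 kcal/mol at ωB97M-V/def2-TZVP and 17.8 kcal/mol at ωB97X-D/def2-SVP.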